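`C[Si-:2](C)[S@H+:6]C1(C2CC2)CC1`

I look at what sits on the reacting atoms. Si2 carries two methyl groups and a formal negative charge. S6, bonded to it, carries a formal positive charge. H6 sits on S6. The other group on S6 is a three-membered carbon ring, and the ring carbon bonded to S6 holds a second three-membered ring. I write the step down: `C[Si-:2](C)[S@H+:6]C1(C2CC2)CC1>>C[SiH:2](C)[S:6]C1(C2CC2)CC1`. On the right, neither Si2 nor S6 bears a formal charge. The former H6 stands on Si2. So Si2-H6 forms and S6-H6 breaks. Both rings and both methyl groups stay in place as drawn. The step drawn here, read from left to right, is a shift of a hydrogen from sulfur to silicon in the Lewis adduct of a silylene with a single thiol molecule, the second half of the insertion into the S-H bond, computed in the gas phase.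

Now the method. I take the saddle point and the minima on both sides as optimised at B3LYP-D3(BJ)/def2-SVP. Every other level I use is a single point on those geometries. Three questions are open for me. How high is the barrier at the geometry's own level? What is the reaction energy there? How far do the numbers differ at the other levels? I take them in that order.

What follows is electronic energy at B3LYP-D3(BJ)/def2-SVP in the gas phase, with each barrier counted from the reactant at its lowest located minimum, wherever nothing else is named. For the barrier, the calculation gives a barrier of 10.9 kcal/mol at B3LYP-D3(BJ)/def2-SVP in the gas phase, in electronic energy, above the reactant at its lowest located minimum. The step as a whole carries a -52.6 kcal/mol reaction energy at B3LYP-D3(BJ)/def2-SVP in the gas phase, in electronic energy, between the reactant and the product, each at its lowest located minimum.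

I go through the other levels one at a time. I begin with B3LYP-D3(BJ)/def2-TZVP, which keeps the functional of the geometry's level and changes the basis set. Its single point yields a barrier of 11.7 kcal/mol at B3LYP-D3(BJ)/def2-TZVP//B3LYP-D3(BJ)/def2-SVP in the gas phase, in electronic energy, above the reactant at its lowest located minimum. Beside it stands a -53.3 kcal/mol reaction energy at B3LYP-D3(BJ)/def2-TZVP//B3LYP-D3(BJ)/def2-SVP in the gas phase, in electronic energy, between the reactant and the product, each at its lowest located minimum. With B3LYP-D3(BJ)/def2-SVP as the reference, B3LYP-D3(BJ)/def2-TZVP//B3LYP-D3(BJ)/def2-SVP moves the barrier, counted from the reactant at its lowest located minimum, by no more than 0.8 kcal/mol, in electronic energy in the gas phase: the two values count as about the same.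

Then I keep that basis set and turn to PBE0-D3(BJ)/def2-TZVP. Now I have a barrier of 11.1 kcal/mol at PBE0-D3(BJ)/def2-TZVP//B3LYP-D3(BJ)/def2-SVP in the gas phase, in electronic energy, above the reactant at its lowest located minimum. Next comes a -54.6 kcal/mol reaction energy at PBE0-D3(BJ)/def2-TZVP//B3LYP-D3(BJ)/def2-SVP in the gas phase, in electronic energy, between the reactant and the product, each at its lowest located minimum. With B3LYP-D3(BJ)/def2-SVP as the reference, PBE0-D3(BJ)/def2-TZVP//B3LYP-D3(BJ)/def2-SVP moves the barrier, counted from the reactant at its lowest located minimum, by no more than 0.2 kcal/mol, in electronic energy in the gas phase: the two values count as about the same.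

The same basis set with another functional is M06-2X/def2-TZVP. This single point yields a barrier of 14.2 kcal/mol at M06-2X/def2-TZVP//B3LYP-D3(BJ)/def2-SVP in the gas phase, in electronic energy, above the reactant at its lowest located minimum. With it comes a -54.5 kcal/mol reaction energy at M06-2X/def2-TZVP//B3LYP-D3(BJ)/def2-SVP in the gas phase, in electronic energy, between the reactant and the product, each at its lowest located minimum. With B3LYP-D3(BJ)/def2-SVP as the reference, M06-2X/def2-TZVP//B3LYP-D3(BJ)/def2-SVP gives a barrier, counted from the reactant at its lowest located minimum, that is 3.3 kcal/mol higher, in electronic energy in the gas phase.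

One level remains, ωB97X-D/def2-SVP, on the basis set of the geometry's own level. I note a barrier of 12.5 kcal/mol at ωB97X-D/def2-SVP//B3LYP-D3(BJ)/def2-SVP in the gas phase, in electronic energy, above the reactant at its lowest located minimum. For the whole step I note a -56.2 kcal/mol reaction energy at ωB97X-D/def2-SVP//B3LYP-D3(BJ)/def2-SVP in the gas phase, in electronic energy, between the reactant and the product, each at its lowest located minimum. With B3LYP-D3(BJ)/def2-SVP as the reference, ωB97X-D/def2-SVP//B3LYP-D3(BJ)/def2-SVP gives a barrier, counted from the reactant at its lowest located minimum, that is 1.6 kcal/mol higher, in electronic energy in the gas phase.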